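`[N-:9]=[N+:6]=[O:3].C/[CH:8]=[CH:1]\C=O>>C[C@H:8]1[O:3][N:6]=[N:9][C@H:1]1C=O`

`[N-:9]=[N+:6]=[O:3].C/[CH:8]=[CH:1]\CC#N>>C[C@H:8]1[O:3][N:6]=[N:9][C@H:1]1CC#N`

The pair shown is made of two reactions of a single class: each time, from left to right as drawn, a 1,3-dipolar cycloaddition of nitrous oxide to an alkene.

Nitrous oxide, the chain of N9, N6 and O3, stands on the left-hand side of both reactions, and beside it stands an alkene with a C8-C1 double bond and a methyl group on C8. The right-hand side of each reaction holds one molecule, with a five-membered ring of O3, N6, N9, C1 and C8. The new bonds are O3-C8 and N9-C1. C8-C1 drops to a single bond, O3-N6 drops to a single bond, and the formal charges on N6 and N9 are gone. The one group that is changed is the group on C1: a formyl group in the formyl member, a cyanomethyl group in the cyanomethyl member. In both members that group sits directly on C1, an atom whose bonds change: on the left-hand side at one end of the double bond, on the right-hand side on a ring carbon bonded to N9.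

Lower means further towards the negative; at 1.0 kcal/mol or less apart, two reaction energies are too close to call; structures are not part of the comparison: reactants and products are those of B3LYP-D3(BJ)/def2-SVP, and so are the harmonic frequencies; right-hand side less left-hand side, taken between the separate, relaxed molecules of the two sides: that is either member's reaction energy; what is compared throughout is the reaction energy at B3LYP-D3(BJ)/def2-SVP in the gas phase; in the zero-point-corrected energy each molecule's electronic energy is raised by the zero-point energy of its harmonic vibrations. The reaction energies in electronic energy are -2.1 kcal/mol (the formyl member) and -8.6 kcal/mol (the cyanomethyl member); the cyanomethyl member's reaction energy is the lower of the two, by 6.5 kcal/mol. Taken in the zero-point-corrected energy, the reaction energy is 0.7 kcal/mol in the formyl member's case and -5.2 kcal/mol in the cyanomethyl member's; the two differ by 5.9 kcal/mol, with the cyanomethyl member the lower. The difference, the cyanomethyl member's reaction energy less the formyl member's, is itself a reaction energy: that of a formal exchange, the cyanomethyl member's reaction run forwards and the formyl member's run backwards. Between electronic energy and the zero-point-corrected energy the shifts in reaction energy are +2.8 kcal/mol for the formyl member, +3.4 kcal/mol for the cyanomethyl member; that takes the difference from -6.5 kcal/mol to -5.9 kcal/mol: a change of 0.6 kcal/mol. The count for this class covers 242 pairs built from 211 reactions: this change of the kind of energy shifts a reaction energy by 3.2 kcal/mol and the difference within a pair by 0.2 kcal/mol, median sizes; in eight pairs out of ten the difference changes by at most 0.3 kcal/mol; of 177 pairs with a lower member in electronic energy, that member is still the lower in the zero-point-corrected energy in 172, the other one in none, and the call is too close in 5; the pairs counted for the class include this pair. In the case of one more pair from this class, take the difference in the zero-point-corrected energy to be its value in electronic energy: within 0.3 kcal/mol of that value eight times out of ten; the ranking is kept in 172 of 177 ranked pairs; one reaction energy alone shifts by 3.2 kcal/mol in the median, at least double the 0.2 kcal/mol of a difference; the accuracy of the harmonic treatment is not what these counts test. This pair: a change of 0.6 kcal/mol in the difference, outside the 0.3 kcal/mol that covers eight pairs in ten; the cyanomethyl member stays the lower member, in electronic energy and in the zero-point-corrected energy.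

How often such an estimate holds was counted on some computed cases of the class; for further cases it may hold less often.

On the same geometries the more reliable ωB97M-V/def2-TZVP gives electronic reaction energies of -8.7 kcal/mol for the formyl member and -13.3 kcal/mol for the cyanomethyl member. With zero-point energy that makes -5.9 kcal/mol for the formyl member, which is downhill, not uphill.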